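What barrier and what lengths of the two changing bonds at the saddle point belong to the step `c1([c:6]([O-:8])cc(Br)c(c1Br)Br)Oc1c(cc(Br)cc1)Br.[CH3:5][Br:2]>>c1c(Br)c(c(Br)c([c:6]1[O:8][CH3:5])Oc1ccc(cc1Br)Br)Br.[Br-:2]`?

The forecaster could see the structures and the bonds that change, and it could see no number of the calculation. The change drawn is a substitution of halide by an aryloxide. O8 bears the formal negative charge of the substrate, and C5 is the methyl carbon of the bromomethane, bonded to Br2. The ring of O8 also bears three bromines and, on the neighbouring carbon, an aryloxy group. As drawn, O8-C5 forms and C5-Br2 breaks. In the product O8 carries the methyl group as an ether, and Br2 stands alone as bromide.

The forecaster pictured O8 attacking C5 from the side opposite Br2 in one step. It reasoned that O8 would be a weak nucleophile for an oxygen anion. It argued that the ring bromines and the aryloxy group would draw charge away and that the ring would spread it. The forecaster thought that the attack would sacrifice much of this spreading of charge. It reasoned that the two partners would be well bound to each other and that the full depth of that well would have to be climbed. It judged that the free energy barrier should lie close to the electronic one or slightly above it. The forecaster reasoned that a weak nucleophile and a moderately exothermic reaction would make the transition state fairly late to central. It expected C5-Br2 to be clearly stretched and O8-C5 to stay longer than in the finished ether.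

A neural network potential named OrbMol v2 yielded energies and structures. Values are gas-phase free energy (low modes after Grimme, at 298 K and 1 atm), counted from the complex of both partners, unless noted. For this step the computation yields a barrier that comes to 18.4 kcal/mol, and the blind forecast of 18.0 kcal/mol for the barrier was 0.4 kcal/mol too low. The path started from a single initial conformer.

The geometry comes next. Around C5 the computed structure shows an angle O8-C5-Br2 of 177° in the transition state. The charges and the Wiberg bond orders are from GFN2-xTB. The bonds to O8 and C5 appear as O8-C5 with a bond order of 0.31 in the transition state, C5-Br2 with a bond order of 0.60 and O8-C6 with a bond order of 1.34. By the orders of the two changing bonds, the transition state lies earlier than the forecaster's guess of fairly late to central.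

For the bond that breaks, the computed geometries show a C5-Br2 length of 1.96 Å at the reactant end of the path and a C5-Br2 distance of 2.40 Å in the transition structure. The forecast of 2.35 Å for C5-Br2 proved 0.05 Å too short. For the bond that forms, the saddle point has O8-C5 at 1.99 Å at the saddle point, set beside O8-C5 at 1.43 Å at the end of the path. The blind forecast of 1.95 Å for O8-C5 at the saddle ended up 0.04 Å too short. The potential stands in for ωB97M-V in def2-TZVPD.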